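Of the reacting atoms in `C/[C:5](C(O)[NH:6]C)=[CH:2]/O>>C[C-:5]1[C@@H](O)[N@@H+:6](C)[C@H:2]1O`, C2 bears a hydroxyl group and a hydrogen, C5 bears a methyl group, and N6 bears a methyl group and a hydrogen. The steps of one class all share one pattern of changing bonds between the same elements; in this step a carbon-nitrogen bond forms and a carbon-carbon double bond becomes a single bond; the members are steps that start from one molecule, taken from a public data set and computed anew. The class takes in which changing bonds share an atom and leaves out all else in a structure; in size the members go up to 10 non-hydrogen atoms. The reactant is an open chain with no ring and no formal charge. C2 and C5 are the two ends of a carbon-carbon double bond, with the hydroxyl group of an enol on C2. The third substituent on C5 is a saturated carbon, and this carbon bears a second hydroxyl group, a hydrogen and N6. N6 is a neutral secondary amine nitrogen, and the chain from it to C2 runs through the saturated carbon and C5. In the step, N6-C2 forms, linking the amine nitrogen to the enol end of the double bond. C5-C2 drops to a single bond. The product holds a new four-membered ring, made up of N6, C2, C5 and the saturated carbon. N6 now carries a formal positive charge, C5 carries a formal negative charge, and C2 holds its nitrogen and its oxygen on one carbon. In this class one molecule passes through the saddle point; its barriers here are measured from the minimum at the reactant end of the path, at B3LYP-D3(BJ)/def2-SVP, on that level's own geometries and harmonic frequencies, the gas ideal at 1 atm, 298.15 K. A free energy of activation holds more than the electronic barrier: the changes in zero-point energy and thermal enthalpy, and the entropy change times minus the temperature. A correction of -2.6 kcal/mol leads from this step's barrier of 66.1 kcal/mol in electronic energy to 63.5 kcal/mol in free energy. 77 of this class's steps give a median correction of -1.3 kcal/mol; their middle four fifths span -2.6 kcal/mol to 0.0 kcal/mol; the step told here lies at the lower end of that range. With 1.3 kcal/mol taken off, the electronic barrier met the barrier in free energy within 1.3 kcal/mol in at least four of five counted steps; the same serves for a further step of the class. Checked on this step itself: 64.8 kcal/mol from the rule, 63.5 kcal/mol from the calculation, a distance of 1.3 kcal/mol, inside the margin.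

How often such an estimate holds was counted on some computed cases of the class; for further cases it may hold less often.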